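`CO[C:4](C)=[C:1]=O.FC(F)C[CH:6]=[O:8]>>CO[C@@:4]1(C)[C:1](=O)[O:8][C@@H:6]1CC(F)F`

`CC(C)[C:4](C)=[C:1]=O.FC(F)C[CH:6]=[O:8]>>CC(C)[C@:4]1(C)[C:1](=O)[O:8][C@H:6]1CC(F)F`

Taken from left to right as drawn, each of the two reactions is a [2+2] cycloaddition of a ketene with a carbonyl compound to a beta-lactone.

The methoxy member and the isopropyl member start from the same aldehyde, whose carbonyl carbon C6 carries a two-carbon chain ending in two fluorines. O8 is the aldehyde oxygen. Its partner on the left-hand side is a ketene in each member: C4 is double-bonded to C1, C1 is double-bonded to its own oxygen, and C4 carries a methyl group and one further group. Two separate molecules stand on the left-hand side of each reaction, and one molecule stands on the right-hand side. That molecule is a beta-lactone, a four-membered ring of three carbons and one oxygen. The ring runs from C4 to C1 to O8 to C6 and back to C4. Two bonds are new on the right-hand side: C4-C6 and C1-O8. C4-C1 drops to a single bond, and C6-O8 drops to a single bond. The one changed group is the further group on C4: the methoxy member has a methoxy group there, bound through its oxygen, and the isopropyl member has an isopropyl group, bound through a carbon. On the left-hand side that group sits on the ketene carbon C4, and on the right-hand side it sits on the ring carbon C4, directly on an atom whose bonds change.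

Reaction energies are ranked with their signs, the more negative being the lower, and not ranked at 1.0 kcal/mol or less apart; gas phase and electronic energy are common to the four reaction energies; reactants and products keep the structures optimised at B3LYP-D3(BJ)/def2-SVP, at whichever level their energy is computed; one definition serves both members: right-hand side less left-hand side, taken between the separate, relaxed molecules of the two sides.

At B3LYP-D3(BJ)/def2-SVP, -43.4 kcal/mol is computed as the reaction energy of the methoxy member, -36.8 kcal/mol as that of the isopropyl member: a difference of 6.6 kcal/mol, and the methoxy member lies lower.

Taken at B3LYP-D3(BJ)/def2-TZVP, the reaction energy is -36.1 kcal/mol in the methoxy member's case and -30.1 kcal/mol in the isopropyl member's; the methoxy member's reaction energy is the lower of the two, by 6.0 kcal/mol.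

The difference, the isopropyl member's reaction energy less the methoxy member's, is what a formal exchange would cost or give: the isopropyl member's reaction forwards together with the methoxy member's backwards.

Putting B3LYP-D3(BJ)/def2-TZVP in place of B3LYP-D3(BJ)/def2-SVP shifts the methoxy member's reaction energy by +7.3 kcal/mol and the isopropyl member's by +6.7 kcal/mol; that takes the difference from +6.6 kcal/mol to +6.0 kcal/mol: a change of 0.6 kcal/mol.

For 461 counted pairs from 357 reactions of the class, this change of level shifts a reaction energy by 6.2 kcal/mol and the difference within a pair by 0.4 kcal/mol, median sizes; in eight pairs out of ten the difference changes by at most 1.1 kcal/mol; 393 pairs can be ranked at B3LYP-D3(BJ)/def2-SVP, and at B3LYP-D3(BJ)/def2-TZVP the ranking is unchanged in 382, reversed in none and lost, as too close, in 11; this pair is one of the pairs counted for the class.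

Looking ahead to the next pair of this class, carry the difference at B3LYP-D3(BJ)/def2-SVP over unchanged; eight times out of ten the difference at B3LYP-D3(BJ)/def2-TZVP lies within 1.1 kcal/mol of that; of the 393 ranked pairs the ranking survives in 382; for a single reaction energy the median shift is 6.2 kcal/mol: at least twice a difference's 0.4 kcal/mol; what is measured is the change of level, not the error of either level.

This pair's own difference changes by 0.6 kcal/mol between the two settings, within the rule's 1.1 kcal/mol; and the methoxy member keeps the lower reaction energy from B3LYP-D3(BJ)/def2-SVP to B3LYP-D3(BJ)/def2-TZVP.

How often such an estimate holds was counted on some computed cases of the class; for further cases it may hold less often.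

B3LYP-D3(BJ)/def2-TZVP puts the reaction energies too high: on the same geometries ωB97M-V/def2-TZVP gives -44.1 kcal/mol for the methoxy member and -37.8 kcal/mol for the isopropyl member.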